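`C[Si](C)(C)[CH:6]=[C:3]=O.CC(C)=[C:7]=[O:1]`

As drawn, C6 of `C[Si](C)(C)[CH:6]=[C:3]=O` carries a trimethylsilyl group and a hydrogen, and next to it stands C3, which is double-bonded to C6 on one side and to an unlabelled oxygen on the other. In `CC(C)=[C:7]=[O:1]` the reacting atoms are C7 and O1: C7 is double-bonded to O1 and, on its other side, to a carbon that bears two methyl groups, while O1 carries no further group. The reaction as drawn is `C[Si](C)(C)[CH:6]=[C:3]=O.CC(C)=[C:7]=[O:1]>>CC(C)=[C:7]1[C@H:6]([Si](C)(C)C)[C:3](=O)[O:1]1`. The step drawn here, read from left to right, is a [2+2] cycloaddition of two ketenes to a 4-alkylidene beta-lactone (the diketene type).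

Each ketene takes part through a different pair of atoms. The silyl ketene contributes C6 and C3, the carbon-carbon double bond of its cumulated unit; the dimethyl ketene contributes C7 and O1, the carbon-oxygen double bond of its unit. Two bonds form, C6-C7 and C3-O1, and each joins an atom of one molecule to an atom of the other. C6-C3 drops to a single bond, and C7-O1 drops to a single bond. The oxygen on C3 and the carbon with the two methyl groups on C7 form no new bond. The new ring in `CC(C)=[C:7]1[C@H:6]([Si](C)(C)C)[C:3](=O)[O:1]1` has four members, C7, C6, C3 and O1. Within it, O1 links C3 and C7; C3 bears a carbonyl oxygen outside the ring; C7 bears a double bond to the dimethyl-substituted carbon, also outside the ring; and C6 bears the hydrogen and the trimethylsilyl group, with one configuration drawn at that centre.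

The geometries come from B3LYP-D3(BJ)/def2-SVP; the barriers, electronic energies in the gas phase, count from the separated molecules. -0.7 kcal/mol: by so much this step's barrier moves from M06-2X/def2-TZVP, 20.1 kcal/mol, to ωB97M-V/def2-TZVP, 19.4 kcal/mol. In its class, 266 steps computed alike, the same change comes to -0.9 kcal/mol in the median and to between -1.8 kcal/mol and -0.3 kcal/mol in eight of ten: this step lies inside that span. Add the class's median to a barrier at M06-2X/def2-TZVP: in eight of ten or more of these steps the sum lay within 0.9 kcal/mol of the barrier at ωB97M-V/def2-TZVP; on a next step of the class allow for as much. For this step too the sum came within the allowance: 19.2 kcal/mol, 0.2 kcal/mol from its barrier at ωB97M-V/def2-TZVP.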